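`[F:5][C:6][F:7].CC(C)(c1ccccc1)[C:2]#[CH:8]>>CC(C)(c1ccccc1)[C:2]1=[CH:8][C:6]1([F:5])[F:7]`

`[F:5][C:6][F:7].COc1ccccc1C(C)(C)[C:2]#[CH:8]>>COc1ccccc1C(C)(C)[C:2]1=[CH:8][C:6]1([F:5])[F:7]`

Each of the two reactions drawn here, read from left to right, is an addition of a singlet carbene to an alkyne (a cyclopropene forms).

A single substituent separates the two structures: where the phenyl member has a hydrogen on the ring carbon adjacent to the point of attachment, the 2-methoxyphenyl member has a methoxy group. The carbene in both members is difluorocarbene, a carbon atom, C6, bearing two fluorine atoms, F5 and F7. The other molecule in each member is a terminal alkyne. Its end carbon, C8, carries one hydrogen and is triply bonded to C2, and C2 is attached to a quaternary carbon that bears two methyl groups and the aromatic ring. In both reactions C6 bonds to each alkyne carbon: C6-C8 forms and C6-C2 forms, while C8-C2 drops to a double bond. As drawn, no atom leaves either molecule. The methoxy group stands on neither reacting carbon, nor on an atom next to one. The atom next to C2 is the quaternary carbon, and the ring carbon attached to it is one bond further on. The methoxy oxygen is bonded to the adjacent ring carbon, which lies three bonds from C2 and four from C8. Each product is a cyclopropene with a three-membered ring. The ring atoms are C2, C8 and C6; C6 bears F5 and F7, C8 keeps its hydrogen, and C2 keeps the quaternary carbon with its aromatic ring.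

A gap is called only where it is larger than 1.0 kcal/mol; both kinds of energy rest on the geometries computed at B3LYP-D3(BJ)/def2-SVP, and the harmonic frequencies are computed there too; the two barriers have the same kind of zero: the separated molecules; the barriers are given at B3LYP-D3(BJ)/def2-SVP, in the gas phase, all of them; a free energy here means 298.15 K and an ideal gas at 1 atm for every molecule; at the saddle point the two molecules move as one: of two molecules' translation and rotation only one molecule's is left, and the free energy counts that loss where the electronic energy does not. In electronic energy, the phenyl member has a barrier of 5.7 kcal/mol and the 2-methoxyphenyl member one of 4.0 kcal/mol; between the two lies a gap of 1.7 kcal/mol, the 2-methoxyphenyl member being the lower. The phenyl member's barrier stands at 17.4 kcal/mol and the 2-methoxyphenyl member's at 16.0 kcal/mol in free energy; between the two lies a gap of 1.4 kcal/mol, the 2-methoxyphenyl member being the lower. The phenyl member's barrier moves by +11.7 kcal/mol from electronic energy to free energy, the 2-methoxyphenyl member's by +12.0 kcal/mol; the 2-methoxyphenyl member's barrier less the phenyl member's makes a gap of -1.7 kcal/mol before the change and of -1.4 kcal/mol after, a move of 0.3 kcal/mol. Taking the counted pairs of the class together, 79 pairs of 36 reactions, a single barrier moves by a median of 11.8 kcal/mol, the gap of a pair by a median of 0.2 kcal/mol, signs left aside; eight of ten gaps stay within 0.5 kcal/mol; counted over the 33 pairs whose gap is called in electronic energy: the same order in free energy in 30, the other order in none, too close to call in 3; this pair is among those counted. If a further pair of this class is in question, carry the gap over from electronic energy to free energy unchanged and allow 0.5 kcal/mol, which covers eight cases of ten; a single barrier is another matter: its median move, 11.8 kcal/mol, is at least twice the gap's, 0.2 kcal/mol; how true the harmonic treatment is lies outside these numbers. Here the gap moves by 0.3 kcal/mol, which is within the allowance of 0.5 kcal/mol; the order of the two holds, with the 2-methoxyphenyl member the lower in electronic energy as in free energy.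

How often such an estimate holds was counted on some computed cases of the class; for further cases it may hold less often.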